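`C[C:6](C)=[CH2:2].C=[C:3]=[CH:5][CH:9](C)N`

Bonds to make and break here: C2-H9, C6-C3 and C9-H9, all in this reaction: `C[C:6](C)=[CH2:2].C=[C:3]=[CH:5][CH:9](C)N>>C=[C:3](/[CH:5]=[C:9](/C)N)[C:6](C)(C)[CH3:2]`. In this step, as in every member of its class, a carbon-carbon bond forms, a carbon-hydrogen bond forms, a carbon-hydrogen bond breaks, a carbon-carbon single bond becomes a double bond and two carbon-carbon double bonds become single bonds; the members are steps that start from two molecules, all from a public data set and recomputed here. Of a structure only the changing bonds, and which of them have an atom in common, decide on membership; 10 non-hydrogen atoms is the largest member's size.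

One molecule is isobutene, `[CH2:2]=[C:6](C)C`: C6 carries two methyl groups and a double bond to C2, a methylene end. The other is an amino-substituted allene, `C=[C:3]=[CH:5][CH:9](C)N`. Its central carbon, C3, has double bonds to a terminal methylene and to C5. C5 bears one hydrogen and a single bond to C9, and C9 is a saturated carbon with a methyl group, an amino group and H9. The hydrogen that changes partners is H9: C9-H9 breaks and C2-H9 forms. C6-C3 is the new carbon-carbon bond, joining the disubstituted end of the isobutene to the central allene carbon. C6-C2 drops to a single bond, and so does C3-C5. C9-C5 rises to a double bond. At the transition state the reacting atoms form a ring of six atoms: H9, C2, C6, C3, C5 and C9. What is new in the product, `C=[C:3](/[CH:5]=[C:9](/C)N)[C:6](C)(C)[CH3:2]`, is a tert-butyl group on C3, with H9 completing its third methyl at C2, and an enamine across C5 and C9, where C9 bears its methyl and amino groups and no hydrogen.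

Gas phase, electronic energies, barriers from the separated molecules; the geometries come from B3LYP-D3(BJ)/def2-SVP. Between B3LYP/def2-SVP and B3LYP-D3(BJ)/def2-SVP this step's barrier moves by -9.0 kcal/mol: from 38.1 kcal/mol to 29.1 kcal/mol. Over 41 steps of the class, computed alike, that change has a median of -7.9 kcal/mol; its middle eight tenths run from -9.9 kcal/mol to -6.2 kcal/mol: this step lies inside that span. For a next step computed alike expect the barrier at B3LYP-D3(BJ)/def2-SVP within 2.0 kcal/mol of its barrier at B3LYP/def2-SVP plus the class's median: the sum lay that near in eight of ten or more of the steps counted. This step's own two misses: 9.0 kcal/mol with nothing added, 1.1 kcal/mol with the median added (30.2 kcal/mol against 29.1 kcal/mol); the second is within the allowance. This step is one of the 41 steps counted.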